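In `CC(=O)[N-:4][N+:7](C)=[CH2:1].N#CC[CH:5]=[CH2:9]>>CC(=O)[N:4]1[N:7](C)[CH2:1][C@@H:5](CC#N)[CH2:9]1` two bonds have to be made, C1-C5 and N4-C9, while C1-N7 and C5-C9, each drawn double, each drops to a single bond. As drawn, from left to right, this step is a 1,3-dipolar cycloaddition of an azomethine imine to an alkene. The azomethine imine `[CH2:1]=[N+:7](C)[N-:4]C(C)=O` carries its formal charges on two neighbouring nitrogens: N4 bears the negative charge and N7 the positive one. N4 holds an acetyl group, and the carbonyl of that group stays as drawn on both sides of the equation. N7 holds a methyl group and is joined by its double bond to C1, a methylene end with two hydrogens and no substituent. N7 stands between N4 and C1, so these two outer atoms are the ones that take up new bonds. The alkene `[CH2:9]=[CH:5]CC#N` has one substituent. C9 is a terminal methylene carbon with two hydrogens, and C5 carries one hydrogen and a cyanomethyl group, in which a methylene carbon links C5 to the cyano group. The triple bond of the cyano group stays untouched. As drawn, the methylene end C1 pairs with the substituted alkene carbon C5, and N4 pairs with the terminal carbon C9. The transition state of this step has the exo shape. The product `CC(=O)[N:4]1[CH2:9][C@H:5](CC#N)[CH2:1][N:7]1C` contains one new five-membered ring, made up of both nitrogens and three carbons, and both nitrogens are now neutral. C5 is now a stereocentre, with the configuration as drawn, and it keeps the cyanomethyl group. Gas phase, electronic energies, barriers from the separated molecules; the geometries come from B3LYP-D3(BJ)/def2-SVP. The barrier of this step: 6.1 kcal/mol at B3LYP-D3(BJ)/def2-SVP; 9.9 kcal/mol at B3LYP-D3(BJ)/def2-TZVP; the move, +3.8 kcal/mol. Its class, 95 steps computed alike, has a median of +4.2 kcal/mol for that change, with eight of ten from +3.5 kcal/mol to +5.0 kcal/mol: this step lies inside that span. Add the class's median to a barrier at B3LYP-D3(BJ)/def2-SVP: in eight of ten or more of these steps the sum lay within 0.8 kcal/mol of the barrier at B3LYP-D3(BJ)/def2-TZVP; on a next step of the class allow for as much. This step's own sum, 10.3 kcal/mol, misses its barrier at B3LYP-D3(BJ)/def2-TZVP by 0.4 kcal/mol: within the allowance; taken as it is, the barrier at B3LYP-D3(BJ)/def2-SVP misses that at B3LYP-D3(BJ)/def2-TZVP by 3.8 kcal/mol; this step is itself among the 95 steps counted.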